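`C[C@:6](O)([CH:7]=O)[C:3](O)=[O:4]>>C/[C:6](O)=[C:3](/O)[O:4][CH:7]=O`

Of the bond from the quaternary carbon to the formyl carbon and the bond from the formyl carbon to the carbonyl oxygen of the acid group, which has come furthest at the transition state?

As drawn, the reactant `C[C@:6](O)([CH:7]=O)[C:3](O)=[O:4]` is a carboxylic acid whose neighbouring carbon holds a methyl group, a hydroxyl group and a formyl group. The product `C/[C:6](O)=[C:3](/O)[O:4][CH:7]=O` is a formate ester of an enediol. C6-C7 breaks and C7-O4 forms, and the formyl group passes from carbon to oxygen through a ring of four reacting atoms.

The Wiberg bond orders (IAO basis, at B3LYP-D3(BJ)/def2-SVP) of the bonds that change, each at the reactant end of the path, at the transition state and at the product end: C7-O4 0.01, 0.39, 1.12; C6-C7 0.91, 0.24, 0.02; C6-C3 0.91, 1.24, 1.67; C3-O4 1.82, 1.18, 0.92.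

For the formyl carbon C7, bonded to the quaternary carbon C6 on the left of the drawing and to the acid oxygen O4 on the right, among the bonds that form or break the one furthest along at the transition state is C6-C7, which breaks, at 76% of its change in bond order; the one least far along is C7-O4, which forms, at 35%.

The synchronicity at the transition state is 0.63: it is counted only over the bonds that form or break (C7-O4 and C6-C7), not over those that only change their order, and 1 would mean that all of them have gone through the same share of their change in bond order.

The IAO charges on the labelled atoms, at B3LYP-D3(BJ)/def2-SVP, in e, again at the reactant end of the path, the transition state and the product end: C7 0.25, 0.30, 0.40; C6 0.14, 0.16, 0.17; C3 0.52, 0.41, 0.24; O4 -0.43, -0.51, -0.31.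

C3 is the carboxyl carbon, placed between the quaternary carbon, the carbonyl oxygen and the acid hydroxyl group in the reactant and drawn as one end of the carbon-carbon double bond in the product; among the labelled atoms C3 has become more negative by 0.11 e on the way to the transition state, more than any other.

Reactant end of the path, transition state, product end: in that order, the sum of the Wiberg orders of the changing bonds that end at one atom: C3 (C6-C3 and C3-O4): 2.73, 2.42, 2.59, the transition state's the lowest of the three.

For the migration of the formyl group from C6 to O4 the calculation gives a barrier in electronic energy above the minimum at the reactant end of the path at ωB97M-V/def2-TZVP//B3LYP-D3(BJ)/def2-SVP in the gas phase that comes to 54.9 kcal/mol.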